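The forecaster could see the drawn structures, the list of bonds that change, and the method to be applied; no energy, length or bond order of the calculation was available to it. The reactant `C=C(C)CCC=O` carries a formyl group at one end of a chain of two methylene carbons and a methyl-bearing alkene carbon at the other. In labelled form it is `C=[C:1](C)[CH2:9][CH2:7][CH:8]=O`. The products are `[CH2:7]=[CH2:9]` and `C=[C:1](C)[CH:8]=O`. Read off the drawings, C1-C8 forms, C9-C1 breaks and C7-C8 breaks, while C9-C7 rises to a double bond. The formyl carbon C8 thus moves from C7 to C1, and the two methylene carbons leave as a separate molecule. No hydrogen changes place. The reacting atoms C1, C9, C7 and C8 form a ring of four atoms at the transition state.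

The forecaster reasoned that a four-centre array of this kind is orbitally disfavoured for a single concerted event. It therefore expected a very high barrier. The forecaster pictured a saddle point of considerable diradical character, in which C8 would behave like a migrating acyl radical. It thought that the carbonyl oxygen would support that radical, and, mistakenly, that the methyl-bearing alkene would spread the developing radical on the C1 side; a radical at C1 would in fact be a localised vinyl σ radical, orthogonal to the alkene's π bond. The forecaster argued that the breaking bonds should be substantially stretched, and that the forming bond should still be long. The position of the transition state was guessed as central.

The geometry comes before the energy. The optimised saddle point has C1-C8 at 1.68 Å at the transition state, against C1-C8 at 1.50 Å at the product end of the path. The blind forecast of 2.20 Å for C1-C8 at the transition state was 0.52 Å too long. The bond from the formyl carbon to its old neighbour starts as C7-C8 at 1.51 Å at the reactant end of the path and stands as C7-C8 at 1.71 Å at the transition state. For this distance, the forecast of 2.10 Å for C7-C8 was 0.39 Å too long. The remaining breaking bond begins as C9-C1 at 1.52 Å at the reactant end of the path, and C9-C1 at the transition state, 1.96 Å, is longer than C7-C8, 1.71 Å.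

How far each bond has changed is a matter of bond order; bond orders are Wiberg bond orders in the IAO basis and charges are IAO charges, at B3LYP-D3(BJ)/def2-SVP. In these terms C1-C8 has covered 70% of the way to its product bond order at the transition state, and C7-C8 has covered 32% of the way to its product bond order. For the third bond, C9-C1 has covered 56% of the way to its product bond order. The departing pair of methylene carbons shows C9-C7 with a bond order of 1.17. On average the three forming and breaking bonds stand at 53% of their change in bond order. On the position of the saddle point, the blind forecast that the transition state would be central holds: the transition state is central.

The energies need a convention: barriers are counted from the minimum at the reactant end of the path; unless something else is named they are given in electronic energy, in the gas phase, at M06-2X/def2-TZVP//B3LYP-D3(BJ)/def2-SVP. The two ends of the path are separated by a reaction energy of 23.9 kcal/mol in electronic energy between the minima at the two ends of the path at M06-2X/def2-TZVP//B3LYP-D3(BJ)/def2-SVP in the gas phase. The climb to the four-membered array was evaluated with three functionals: with the saddle point and the minima on both sides kept as optimised at B3LYP-D3(BJ)/def2-SVP, the barrier in electronic energy above the minimum at the reactant end of the path in the gas phase comes to 86.0 kcal/mol at B3LYP-D3(BJ)/def2-SVP, 88.6 kcal/mol at ωB97M-V/def2-TZVP and 87.2 kcal/mol at M06-2X/def2-TZVP. As to its height, the blind forecast of 72.0 kcal/mol for the barrier in electronic energy above the minimum at the reactant end of the path at M06-2X/def2-TZVP//B3LYP-D3(BJ)/def2-SVP in the gas phase was 15.2 kcal/mol too low.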